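The question is which bonds change in `CC(=O)O[C:6]1=[CH:2][C@@H:3](C)[N:4]=[N:9][CH2:1]1>>CC(=O)O[C:6](/[CH:2]=[CH:3]\C)=[CH2:1].[N:4]#[N:9]` and what barrier the calculation gives for this step. C3-N4 and C1-N9 have to break; C3-C2 rises to a double bond, C6-C1 rises to a double bond, N9-N4 rises to a triple bond, and C2-C6 drops to a single bond. As drawn, from left to right, this step is a retro-Diels-Alder loss of dinitrogen from a 3,6-dihydropyridazine to a diene.

The reactant `CC(=O)O[C:6]1=[CH:2][C@@H:3](C)[N:4]=[N:9][CH2:1]1` is a six-membered ring of four carbon atoms and two nitrogen atoms, running C6, C2, C3, N4, N9, C1 and back to C6. N4 and N9 are joined by a double bond, and another double bond joins C6 to C2 across the ring from them. C3 is bonded to N4 and C2, and C1 is bonded to N9 and C6, so each of these two carbon atoms stands between a ring nitrogen and a carbon of the ring's carbon-carbon double bond. They carry different substituents. C3 is a stereocentre with a methyl group and one hydrogen, while C1 is a methylene group with two hydrogens. C2 carries one hydrogen. C6 carries the acetate group through its ester oxygen.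

The ring is gone in the products. In the open-chain diene `[CH2:1]=[C:6](/[CH:2]=[CH:3]\C)OC(C)=O`, C1 is a terminal methylene doubly bonded to C6, which still bears the acetate group, and the new double bond between C2 and C3 is drawn cis, with the methyl group on C3, which is no longer a stereocentre. N4 and N9 leave as `N#N`, a separate molecule.

The geometries come from B3LYP-D3(BJ)/def2-SVP; the barriers, electronic energies in the gas phase, count from the reactant at its lowest located minimum. The barrier of this step: 16.3 kcal/mol at M06-2X/def2-TZVP; 17.4 kcal/mol at ωB97M-V/def2-TZVP; the move, +1.1 kcal/mol. That move has a median of +1.1 kcal/mol in its class (326 steps computed alike) and runs from +0.9 kcal/mol to +1.5 kcal/mol in eight of ten: this step lies inside that span. What to allow for on a next step of this class computed alike: 0.4 kcal/mol around the barrier at M06-2X/def2-TZVP with the class's median added, as in eight of ten or more of these steps. For this step the sum is 17.4 kcal/mol and the barrier at ωB97M-V/def2-TZVP 17.4 kcal/mol: 0.0 kcal/mol apart, within the allowance.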